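The bonds to be made and broken are read off `CC(=O)N(C)[CH2:2][CH2:8][Se@@:3](C)=[O:5]>>CC(=O)N(C)[CH:2]=[CH2:8].C[Se:3][OH:5]`: H2-O5 forms, H2-C2 breaks and C8-Se3 breaks. As drawn, from left to right, this step is a selenoxide syn elimination. The reactant is an acetamide whose nitrogen carries a methyl group and a two-carbon chain, C2 then C8. C2 is bonded to the amide nitrogen and holds two hydrogens, H2 among them. C8 is a methylene carbon bonded to Se3. Se3 bears a methyl group and O5, and it is drawn with a defined configuration. H2 passes from C2 to O5, and Se3 leaves C8. C2-C8 rises to a double bond. Two molecules stand on the right. One is N-methyl-N-vinylacetamide, in which the amide nitrogen is bonded to the vinyl group made up of C2 and C8, with one hydrogen on C2 and two on C8. In the other, Se3 carries the methyl group and O5, and the former H2 on O5 completes a hydroxyl group. The selenium-oxygen bond, drawn double on the left, is drawn single on the right, and Se3 there has no defined configuration. Every barrier is taken from the reactant at its lowest located minimum; barriers are told in electronic energy, at B3LYP-D3(BJ)/def2-SVP; nothing was optimised in a solvent model: the gas-phase geometries are kept, and the energy in such a model is computed on them as they are. This step has a barrier of 18.0 kcal/mol in the gas phase and one of 22.6 kcal/mol in a conductor-like polarizable continuum model of acetonitrile, a shift of +4.6 kcal/mol with the change of medium. Across the 134 steps counted in this class, the shift of the barrier has +2.1 kcal/mol as its median and +0.8 kcal/mol to +3.0 kcal/mol as the span of eight in ten; this step is one of the counted; it lies above that span. With a further step of the class in view, the estimate of the barrier in the conductor-like model of acetonitrile is the value in the gas phase plus 2.1 kcal/mol; the margin that goes with the estimate is 1.3 kcal/mol, the farthest that the span runs from its median; what the margin covers is the shift's spread among the counted steps, not a model's error; at 1.3 kcal/mol the margin is over half of the median's 2.1 kcal/mol: the rule says which way the barrier shifts rather than how far. Carried out on this step, the rule gives 18.0 kcal/mol plus 2.1 kcal/mol, that is 20.1 kcal/mol; the barrier computed in the conductor-like model of acetonitrile is 22.6 kcal/mol; the gap, 2.5 kcal/mol, lies outside the margin; had nothing been added, 4.6 kcal/mol would lie between the two.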